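`CC(C)[C@@H]1CC[C@@H]2C[C:6](=[O:1])C[C@@H](C)[C@]2(C)C1.[IrH+:7]1<-2<-3<-4<-5(<-[c]6([c]2(C)[c]3(C)[c-]4([c]65C)C)C)<-[NH:5](CC[O:4]1)C`

The organic partner is a ketone built on two fused six-membered carbon rings; C6 and O1 form its carbonyl group in the ring without the isopropyl group, methylene groups flank C6, and neither O1 nor C6 has a bond to the metal at the start. The step reads: `CC(C)[C@@H]1CC[C@@H]2C[C:6](=[O:1])C[C@@H](C)[C@]2(C)C1.[IrH+:7]1<-2<-3<-4<-5(<-[c]6([c]2(C)[c]3(C)[c-]4([c]65C)C)C)<-[NH:5](CC[O:4]1)C>>CC(C)[C@@H]1CC[C@@H]2C[C@H:6]([OH:1])C[C@@H](C)[C@]2(C)C1.[Ir+:7]1<-2<-3<-4<-5(<-[c]6(C)[c]5(C)[c-]2(C)[c]4([c]36C)C)[O:4]CC[N:5]1C`

The step is the reduction of a carbonyl group by an iridium hydride and the amine bound beside it. In the drawing C6-H7 and O1-H5 form, and Ir7-H7 and N5-H5 break. A neural network potential named OrbMol v2 produced coordinates and energies. The ligands on Ir7 at the start include pentamethylcyclopentadienyl and an amino alkoxide. A chain of two methylene groups joins O4 to N5, closing a five-membered ring through Ir7; N5 also carries a methyl group and H5, and H7 is bonded to Ir7 itself. The whole is neutral, as the charges drawn on the metal and on its ring cancel. At the start and at the end the two drawn molecules lie together as a single complex.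

The forecaster had the structures, the type of step, the method and a remark on the start, but no number. The forecaster saw H7 on the metal and H5 on nitrogen side by side, and pictured the ketone docking outside the coordination sphere with O1 hydrogen-bonded to H5, a pre-organised complex taken to be the starting minimum, so that the cost of bringing the partners together stayed outside the barrier. The electron-rich methylated ring and the anionic alkoxide were judged to make the hydride a strong donor, which pulled the barrier down. Against this the forecaster set C6, a ring ketone carbon between methylene groups with no activation by conjugation, and it judged that the ring and its remote methyl groups added some strain in the approach of the hydride to the face. With no surroundings to help, charge separation at the saddle had only the hydrogen bond for support, and the forecaster settled on a concerted but asynchronous transfer, hydride first and proton after. For the end of the step it reasoned that the metal was formally unsaturated, yet nitrogen now donated as an amido, O4 could help, and the new alcohol stayed hydrogen-bonded to nitrogen or O4. The forecaster weighed the loss of a carbon-oxygen pi bond and of the hydride and amine bonds against the new carbon-hydrogen and oxygen-hydrogen bonds, and judged the balance mildly uphill. From a mildly uphill step it reasoned that the saddle lay fairly far along the hydride transfer, with the new carbon-hydrogen bond still well above its finished length and the metal-hydride bond clearly stretched.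

OrbMol v2 was fitted to ωB97M-V/def2-TZVPD, and a small network trained at that level on similar steps corrected the electronic energies. Zero-point energy is left out of the electronic energies, while a hydrogen moves in this step. The measure is gas-phase electronic energy, from the first minimum. The path passes through a saddle point 19.3 kcal/mol above the start. Only one starting conformer and arrangement of the partners was followed. The guess for the barrier, 10.0 kcal/mol, turned out 9.3 kcal/mol too low. The step ends 2.6 kcal/mol above its start, which leaves an activation barrier of 16.7 kcal/mol for the way back. On end minus start the forecaster offered 4.0 kcal/mol, which is 1.4 kcal/mol too high.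

The hydride still bridges metal and carbon at the saddle point, nearer to carbon, while the proton is on the move. C6-H7 moves from 1.23 Å at the saddle point to 1.10 Å after the step, and on C6-H7 at the saddle point the forecaster said 1.55 Å, which is 0.32 Å too long. Ir7-H7 passes from 1.61 Å before the step to 1.87 Å at the transition state; the guess for Ir7-H7 at the saddle, 1.74 Å, proved 0.13 Å too short. The angle Ir7-H7-C6 measures 155° in the transition structure. Before the step N5-H5 is 1.02 Å, at the transition state 1.18 Å, and O1-H5 is 0.98 Å after the step. The saddle-point length of O1-H5 is left out, as the method fixes it less well. The angle N5-H5-O1 is 170° at the saddle. O1-C6 is 1.22 Å before the step, 1.33 Å at the saddle and 1.42 Å after the step. Ir7-N5 comes to 2.10 Å at the transition state, against 2.16 Å before the step and 1.96 Å after the step, and Ir7-O4 passes from 2.06 Å through 2.01 Å at the saddle to 1.97 Å.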